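Student: I have a barrier for the step `[O:8]=[CH2:2].C=[CH:5][N:7]=O>>C=[CH:5][CH2:2][O:8][N:7]=O`, but how high is it once I name a different level of theory?

Tutor: Let us begin with the drawn structures. The first molecule, `[CH2:2]=[O:8]`, is a carbonyl group whose carbon, C2, carries two hydrogens and is doubly bonded to O8. The second, `C=[CH:5][N:7]=O`, has a vinyl group whose inner carbon, C5, is bonded to N7, and N7 is doubly bonded to an oxygen of its own. In the product `C=[CH:5][CH2:2][O:8][N:7]=O`, C2 and O8 stand between C5 and N7. Two bonds form, C2-C5 and O8-N7. One bond breaks, C5-N7. The bond C2-O8 drops to a single bond. At the saddle point the reacting atoms C2, O8, N7 and C5 form a ring of four atoms.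

The saddle point and the minima on both sides of it were optimised at B3LYP-D3(BJ)/def2-SVP, and every other level is a single point on those structures. What does each level give for the barrier? What does the dispersion term do to it? To set the convention: what follows is electronic energy at B3LYP-D3(BJ)/def2-SVP in the gas phase wherever nothing else is named, with each barrier counted from the separated molecules.

For the geometry's own level the answer is a barrier of 40.7 kcal/mol in electronic energy above the separated molecules at B3LYP-D3(BJ)/def2-SVP in the gas phase. Leaving the dispersion term out, the calculation finds a barrier of 44.3 kcal/mol in electronic energy above the separated molecules at B3LYP/def2-SVP//B3LYP-D3(BJ)/def2-SVP in the gas phase. The third level yields a barrier of 49.6 kcal/mol in electronic energy above the separated molecules at M06-2X/def2-TZVP//B3LYP-D3(BJ)/def2-SVP in the gas phase.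

Now the shifts against the geometry's own level. On the dispersion term: at B3LYP-D3(BJ)/def2-SVP, in electronic energy, the D3(BJ) dispersion term lowers the barrier, counted from the separated molecules, by 3.6 kcal/mol. As for the third level, in electronic energy in the gas phase, the change from B3LYP-D3(BJ)/def2-SVP to M06-2X/def2-TZVP//B3LYP-D3(BJ)/def2-SVP raises the barrier, counted from the separated molecules, by 8.9 kcal/mol.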